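`Br[C:4]#[N+:1][O-:2].CO[C:3]1=[CH:6]CCCC1=O>>CO[C@:3]12C(=O)CCC[C@H:6]1[O:2][N:1]=[C:4]2Br`

`Br[C:4]#[N+:1][O-:2].C[C:3]1=[CH:6]CCCC1=O>>C[C@@:3]12C(=O)CCC[C@@H:6]1[O:2][N:1]=[C:4]2Br`

As drawn, from left to right, either reaction is a 1,3-dipolar cycloaddition of a nitrile oxide to an alkene.

What stays the same in both reactions is the nitrile oxide and the ring it adds to. The nitrile oxide carries bromine on C4; C4 is triple-bonded to N1, which bears a formal positive charge and is bonded to O2, which bears a formal negative charge. Its partner in each case is a six-membered cyclic ketone. C3 and C6 make up the ring's carbon-carbon double bond, C6 carries one hydrogen, three methylene groups link C6 to the ketone carbon, and the ketone carbon is bonded to C3. Two bonds form, C4-C3 and O2-C6, and no bond breaks. C3-C6 drops to a single bond, and C4-N1, triple as drawn in the nitrile oxide, is a double bond in the product. The one group that is changed sits on C3: the methoxy member has a methoxy group there, attached through its oxygen, and the methyl member has a methyl group. C3 is thus an atom that gains a bond. Each product has a new five-membered ring of O2, N1, C4, C3 and C6, with bromine on C4, fused to the six-membered ketone ring through the C3-C6 bond.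

No lower barrier is named where the two lie within 1.0 kcal/mol; both kinds of energy are computed on one set of geometries, optimised at B3LYP-D3(BJ)/def2-SVP, with the harmonic frequencies from there; either member's barrier starts from the separated molecules; the level B3LYP-D3(BJ)/def2-SVP and the gas phase apply to every barrier here; to get the zero-point-corrected energy, the harmonic vibrations' zero-point energy is added to the electronic energy.

In electronic energy, the methoxy member has a barrier of 7.0 kcal/mol and the methyl member one of 3.9 kcal/mol: the two lie 3.1 kcal/mol apart, and the methyl member has the lower barrier.

In the zero-point-corrected energy the calculation gives 7.4 kcal/mol for the methoxy member and 4.5 kcal/mol for the methyl member; between the two lies a gap of 2.9 kcal/mol, the methyl member being the lower.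

The methoxy member's barrier moves by +0.4 kcal/mol from electronic energy to the zero-point-corrected energy, the methyl member's by +0.6 kcal/mol; the gap between the two, counted as the methyl member's barrier less the methoxy member's, changes from -3.1 kcal/mol to -2.9 kcal/mol, by 0.2 kcal/mol.

Among 781 counted pairs that 884 reactions of the class form, the sizes of the moves have these medians: 0.8 kcal/mol for a barrier, 0.2 kcal/mol for a gap; for eight of ten gaps the move is 0.4 kcal/mol or less; 445 of the pairs have a gap that is called in electronic energy: in the zero-point-corrected energy the order is kept in 422 of these, turned round in none and too close to call in 23; this pair is among those counted.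

Where a further pair of the class comes in, the gap in the zero-point-corrected energy is usually found within 0.4 kcal/mol of the gap in electronic energy; against a gap's 0.2 kcal/mol, a barrier's own median move is 0.8 kcal/mol: twice as much or more; these numbers leave aside how near the harmonic treatment comes to the truth.

This pair's own move of the gap, 0.2 kcal/mol, lies within the 0.4 kcal/mol that covers eight cases of ten; the order of the two holds, with the methyl member the lower in electronic energy as in the zero-point-corrected energy.

How often such an estimate holds was counted on some computed cases of the class; for further cases it may hold less often.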